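Faced with `c12OCCOc1ccc(N(C(C#N)=S)[C:7]([O:9][C:5](C)(C)[CH3:2])=[O:4])c2>>C[C:5](C)=[CH2:2].[C:7](=[O:9])([OH:4])N(c1cc2OCCOc2cc1)C(=S)C#N`, the forecaster pictured a transition state like a tight ion pair. This is a loss of isobutene from a tert-butyl carbamate. In the reactant, C5 carries two methyl groups and the carbon C2, and it is bonded to O9. O9 is bonded to the carbonyl carbon C7, which bears O4 and the nitrogen. That nitrogen also bears an aryl ring and a thiocarbonyl carbon with a cyano group. Between the two sides of the step, O4-H2 forms while C5-O9 and C2-H2 break. C7-O4 drops to a single bond, and O9-C7 and C5-C2 each rise to a double bond.

The forecaster reasoned that C5-O9 cleavage would run ahead of the transfer of H2. It reasoned that C5 would carry cationic character and that the carbamate unit would carry negative charge. The forecaster expected the transfer of H2 to be caught near its midpoint. The forecaster argued that the electron-poor C5 would weaken C2-H2 and that O4 would be a strongly developing base. Both C2-H2 and O4-H2 should therefore be well stretched at the saddle point. The forecaster expected C2-H2 to be slightly the shorter of the two, because O4 should be a poorer base than in a simple carbamate.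

For the barrier, the forecaster took ordinary tert-butyl carbamates in the gas phase as its reference. The forecaster judged the thioacyl group with its cyano substituent to be very electron-withdrawing. It reasoned that this group would compete for the nitrogen lone pair and make the carbamate a better leaving group. The forecaster assumed that the benzodioxane ring would be twisted and would contribute little. The barrier should fall below the reference, though the reduced basicity of O4 should offset part of the gain. The cyclic transition state should lose little entropy, so the free energy barrier should stay close to the enthalpy barrier.

The origin of the geometries and energies is OrbMol v2 (a neural network potential). The potential was fitted to ωB97M-V/def2-TZVPD. The electronic energies were corrected by a small network trained on related steps at the potential's target DFT level. The zero is the path's first minimum, in gas-phase free energy (298 K and 1 atm, low modes treated after Grimme). This step has an energy of reaction of 9.2 kcal/mol between the path's two minima, the products lying together as one complex. The climb appears as a barrier of 32.2 kcal/mol. The blind guess of 33.0 kcal/mol for the barrier turned out 0.8 kcal/mol too high. One starting conformer stands behind the barrier.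

Attention now turns to the geometry. The reactant has C5-O9 of length 1.48 Å at the reactant end. The saddle point has C5-O9 at 2.33 Å. Wiberg bond orders were taken from GFN2-xTB. The heavy-atom bonds of the transition state show C5-O9 with a bond order of 0.11 at the transition state, C7-O4 with a bond order of 1.40 and O9-C7 with a bond order of 1.53. The same structure has C5-C2 with a bond order of 1.38. For the two bonds to the transferring hydrogen, the saddle point shows C2-H2 with a bond order of 0.55 and O4-H2 with a bond order of 0.25.

Their lengths complete the picture. The reactant has C2-H2 at 1.09 Å at the start of the path. The saddle point has a C2-H2 separation of 1.24 Å. The guess of 1.30 Å for C2-H2 ended up 0.06 Å too long. On the oxygen side, the product has O4-H2 at 0.98 Å at the path's end. The saddle point has O4-H2 at 1.45 Å. The guess of 1.31 Å for O4-H2 was 0.14 Å too short. The thermal terms come from the uncorrected potential.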